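Look at the groups as drawn: a ketone, a hydroxyl group on the carbon next to it, and a methylene leading on to a carboxylic acid, all in one molecule: `C[C:1](=O)[CH:8](C[C:4](O)=[O:7])[OH:6]>>C[C:1](=O)[C:4](O)(C[CH:8]=[O:6])[OH:7]`. Sorted by what happens to the bonds, this step stands with steps that start from one molecule, from two public data sets, recomputed alike, in which likewise a carbon-carbon bond forms, a hydrogen-oxygen bond forms, a carbon-carbon bond breaks, a hydrogen-oxygen bond breaks, a carbon-oxygen single bond becomes a double bond and a carbon-oxygen double bond becomes a single bond. In the steps of one class the same bonds change and the same ones share an atom; the members have at most 10 non-hydrogen atoms.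

Which atoms react here? C1 is the ketone carbon, and it bears a methyl group and its oxygen. Its bond to C8 joins this acetyl group to the chain. C8 bears the hydroxyl oxygen O6, one hydrogen and the methylene. C4 is the acid carbon, and it bears a hydroxyl group, the doubly bonded O7 and that same methylene. What has to change? The C1-C8 bond breaks and the C4-C1 bond forms, and you see the acetyl group pass from C8 to C4. The O6-H6 bond breaks and the O7-H6 bond forms. C8-O6 rises to a double bond, and C4-O7 drops to a single bond. And what is new in the product? C4 now bears the acetyl group, two hydroxyl groups and the methylene, and C8 is an aldehyde carbon. At the saddle point, C1, C4, O7, H6, O6 and C8 make up a ring of six atoms.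

The geometries come from B3LYP-D3(BJ)/def2-SVP; the barriers, electronic energies in the gas phase, count from the minimum at the reactant end of the path. From B3LYP-D3(BJ)/def2-SVP to ωB97M-V/def2-TZVP this step's barrier goes from 69.8 kcal/mol to 76.1 kcal/mol: by +6.3 kcal/mol. In its class, 178 steps computed alike, the same change comes to +4.3 kcal/mol in the median and to between +1.9 kcal/mol and +7.0 kcal/mol in eight of ten: this step lies inside that span. The barrier at B3LYP-D3(BJ)/def2-SVP with the class's median added came within 2.7 kcal/mol of the barrier at ωB97M-V/def2-TZVP in eight of ten or more of these steps: allow for as much on a next step of the class. Left as it stands, this step's 69.8 kcal/mol at B3LYP-D3(BJ)/def2-SVP lies 6.3 kcal/mol from its barrier at ωB97M-V/def2-TZVP; once the median is added the distance is 2.0 kcal/mol (the sum: 74.1 kcal/mol): within the allowance. This step is one of the 178 steps counted.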